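`C1CC1[c:9]1[cH:6][cH:2][cH:5][c:7]([O:3][CH2:13][CH:1]=[CH2:10])[cH:12]1>>C1CC1[C:9]1=[CH:6][CH:2]=[CH:5][C:7](=[O:3])[C@@H:12]1[CH2:10][CH:1]=[CH2:13]`

`COC[c:6]1[cH:2]c[cH:5][c:7]([O:3][CH2:13][CH:1]=[CH2:10])[cH:12]1>>COC[C:6]1=[CH:2]C=[CH:5][C:7](=[O:3])[C@H:12]1[CH2:10][CH:1]=[CH2:13]`

One class holds both reactions shown: taken from left to right as drawn, either one is a Claisen-type [3,3]-sigmatropic rearrangement of an allyl vinyl or allyl aryl ether, sulfide or amine.

The two reactions differ in one group: the cyclopropyl member has a cyclopropyl ring on the benzene ring, and the methoxymethyl member has a methoxymethyl group in the same ring position. The left-hand side of each reaction is an allyl aryl ether, in which O3 joins ring carbon C7 to the allyl chain C13-C1-C10, with its double bond between C1 and C10. The right-hand side of each is a cyclohexadienone with a ketone at C7 and an allyl chain on the ring carbon C12, attached through C10. In both members the right-hand side has the new bond C12-C10, and O3-C13 is lost. C7-O3 and C13-C1 each rise to a double bond, while C1-C10 and C12-C7 each drop to a single bond. In the cyclopropyl member the group sits on C9; C9-C12 drops to a single bond and C6-C9 rises to a double bond. In the methoxymethyl member the group sits on C6; C6-C12 drops to a single bond and C2-C6 rises to a double bond. On both sides of each reaction, the group's ring carbon is an atom with changing bonds, next to C12, the ring carbon of the new bond.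

At neither level is a structure relaxed again: reactants and products stand as optimised at B3LYP-D3(BJ)/def2-SVP; lower means more negative or less positive, and a lower member is named only where the two differ by more than 1.0 kcal/mol; right-hand side less left-hand side, taken between the reactant and the product, each at its lowest located minimum: that is either member's reaction energy; the four reaction energies are electronic energies, computed for the gas phase.

The cyclopropyl member's reaction energy at M06-2X/def2-TZVP amounts to 12.7 kcal/mol, the methoxymethyl member's to 10.8 kcal/mol, so that the methoxymethyl member lies 1.9 kcal/mol lower.

At ωB97M-V/def2-TZVP the reaction energy of the cyclopropyl member is 9.6 kcal/mol and that of the methoxymethyl member 7.6 kcal/mol; the methoxymethyl member's reaction energy is the lower of the two, by 2.0 kcal/mol.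

On paper, the methoxymethyl member's reaction forwards and the cyclopropyl member's backwards add up to an exchange, whose energy is the methoxymethyl member's reaction energy less the cyclopropyl member's.

The shifts from M06-2X/def2-TZVP to ωB97M-V/def2-TZVP are -3.1 kcal/mol (the cyclopropyl member) and -3.2 kcal/mol (the methoxymethyl member); that takes the difference from -1.9 kcal/mol to -2.0 kcal/mol: a change of 0.1 kcal/mol.

For this class the count runs over 1,459 pairs, which draw on 1,490 reactions: 0.3 kcal/mol is the median size of a difference's change, 2.6 kcal/mol that of a reaction energy's shift; in eight pairs out of ten the change is 0.5 kcal/mol or less; 1,037 pairs can be ranked at M06-2X/def2-TZVP, and at ωB97M-V/def2-TZVP the ranking is unchanged in 982, reversed in none and lost, as too close, in 55; this pair is part of that count.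

If the pair is a new one of this class, take the difference at ωB97M-V/def2-TZVP to be its value at M06-2X/def2-TZVP: within 0.5 kcal/mol of that value eight times out of ten; of the 1,037 ranked pairs the ranking survives in 982; one reaction energy alone shifts by 2.6 kcal/mol in the median, at least double the 0.3 kcal/mol of a difference; the 0.5 kcal/mol reflects how the differences scatter, not how accurate either level is.

The rule, applied to this pair, misses by 0.1 kcal/mol, within the 0.5 kcal/mol allowed; the ranking is the same both times: the methoxymethyl member lies lower at M06-2X/def2-TZVP and at ωB97M-V/def2-TZVP.

How often such an estimate holds was counted on some computed cases of the class; for further cases it may hold less often.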